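`O/[CH:9]=[CH:8]/O.C[C:1](N)=[O:4]`

The ring of four reacting atoms at the saddle point, C1, O4, C8 and C9, comes from this reaction: `O/[CH:9]=[CH:8]/O.C[C:1](N)=[O:4]>>C[C@@:1]1(N)[O:4][C@H:8](O)[C@H:9]1O`. Sorted by what happens to the bonds, this step stands with steps that start from two molecules, from a public data set, recomputed at one level, in which likewise a carbon-carbon bond forms, a carbon-oxygen bond forms, a carbon-carbon double bond becomes a single bond and a carbon-oxygen double bond becomes a single bond. In the steps of one class the same bonds change and the same ones share an atom; the members have at most 10 non-hydrogen atoms.

One molecule is an enediol, `O/[CH:9]=[CH:8]/O`: two carbons, C8 and C9, are joined by a double bond, and each bears one hydroxyl group and one hydrogen, with the two hydroxyl groups drawn trans across that double bond. The other molecule is acetamide, `C[C:1](N)=[O:4]`. Its carbon C1 bears a methyl group and an amino group and holds O4 by a double bond. Two bonds form: C1-C9 joins the amide carbon to one end of the enediol, and O4-C8 joins the amide oxygen to the other end. C8-C9 drops to a single bond, and C1-O4 drops to a single bond. The two molecules become one, `C[C@@:1]1(N)[O:4][C@H:8](O)[C@H:9]1O`, an oxetane, whose new ring of four atoms holds one oxygen and three carbons. C1 now bears the methyl group, the amino group, O4 and C9; C8 bears O4, a hydroxyl group and a hydrogen; C9 bears C1, a hydroxyl group and a hydrogen. The product is drawn with a defined configuration at each of these three carbons.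

In this class two molecules meet at the saddle point; its barriers here are measured from the separated molecules, at B3LYP-D3(BJ)/def2-SVP, on that level's own geometries and harmonic frequencies, each gas ideal at 1 atm, 298.15 K. A free energy of activation holds more than the electronic barrier: the changes in zero-point energy and thermal enthalpy, and the entropy change times minus the temperature. This step has an electronic barrier of 51.2 kcal/mol; in free energy it stands at 65.7 kcal/mol: a correction of +14.5 kcal/mol. At the saddle point the two partners travel and tumble as one body; the free motion that is lost shows in the entropy term, +14.6 kcal/mol by itself. Counted over 181 of the class's steps, the correction has a median of +13.7 kcal/mol; the middle four fifths reach from +12.1 kcal/mol to +15.3 kcal/mol; the step told here lies inside that range. On a further step of the class add 13.7 kcal/mol to the electronic barrier and keep a margin of 1.6 kcal/mol: that held in at least four of five counted steps. Here: 51.2 kcal/mol plus 13.7 kcal/mol makes 64.9 kcal/mol, against 65.7 kcal/mol computed: 0.8 kcal/mol apart, inside the margin.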